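Which bonds have to be made and broken in `COc1ccc(-c2cc[n:4][c:8]([N:9]=[N+:5]=[N-:7])c2)cc1>>COc1ccc(-c2cc[n:4]3[c:8](c2)[n:9][n:5][n:7]3)cc1`? One bond forms, N4-N7, and none is drawn as broken. N4 is the ring nitrogen of the pyridine ring, and its neighbour C8 carries the azide chain N9, N5, N7. N7 stands at the end of that chain. N5 bears a formal positive charge and N7 a formal negative one. In the product these formal charges are gone, N7 is bonded to both N5 and N4, and C8-N9 and N5-N7 stand inside a new ring. The product has a five-membered ring fused to the six-membered one. The methoxyphenyl group stands on the pyridine ring on both sides of the arrow.

The step drawn here, read from left to right, is an azide-tetrazole ring closure.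

With the bonds settled, three questions remain. How high is the saddle point between the open chain and the closed ring? How far does that figure move from one level of theory to another? Where does the step end in energy?

The height comes first. The level is ωB97M-V/def2-TZVP//B3LYP-D3(BJ)/def2-SVP in the gas phase and the energies are given in electronic energy, unless something else is named; a barrier is counted from the reactant at its lowest located minimum. For the closure of the ring, the calculation finds a barrier in electronic energy above the reactant at its lowest located minimum at ωB97M-V/def2-TZVP//B3LYP-D3(BJ)/def2-SVP in the gas phase that comes to 20.0 kcal/mol.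

The same saddle point can carry other numbers. How do they stand side by side? On the geometries optimised at B3LYP-D3(BJ)/def2-SVP, the saddle point's and those of the minima on both sides, the barrier in electronic energy above the reactant at its lowest located minimum in the gas phase comes to 20.4 kcal/mol at B3LYP-D3(BJ)/def2-SVP, 18.3 kcal/mol at B3LYP/6-31G(d), 19.8 kcal/mol at PBE0-D3(BJ)/def2-TZVP, 21.7 kcal/mol at ωB97X-D/def2-TZVP and 20.0 kcal/mol at ωB97M-V/def2-TZVP.

Each of three of these levels can also be set against the level of the geometries. Taking them one at a time, in electronic energy in the gas phase, the change from B3LYP-D3(BJ)/def2-SVP to B3LYP/6-31G(d)//B3LYP-D3(BJ)/def2-SVP lowers the barrier, counted from the reactant at its lowest located minimum, by 2.1 kcal/mol. Next, in electronic energy in the gas phase, the change from B3LYP-D3(BJ)/def2-SVP to PBE0-D3(BJ)/def2-TZVP//B3LYP-D3(BJ)/def2-SVP moves the barrier, counted from the reactant at its lowest located minimum, by 0.6 kcal/mol, which counts as about the same. Then, in electronic energy in the gas phase, the change from B3LYP-D3(BJ)/def2-SVP to ωB97X-D/def2-TZVP//B3LYP-D3(BJ)/def2-SVP raises the barrier, counted from the reactant at its lowest located minimum, by 1.3 kcal/mol.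

What remains is the end of the path, the closed ring set against the open azide.

The step has a reaction energy of 1.1 kcal/mol in electronic energy between the minima at the two ends of the path at B3LYP-D3(BJ)/def2-SVP in the gas phase.

The same step has a reaction energy of -4.5 kcal/mol in electronic energy between the minima at the two ends of the path at ωB97M-V/def2-TZVP//B3LYP-D3(BJ)/def2-SVP in the gas phase.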